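In `CO[B:4](OC)[CH2:1]/[CH:9]=[CH:8]/Cl.[CH2:5]=[O:2]>>CO[B:4](OC)[O:2][CH2:5][C@H:8](Cl)[CH:9]=[CH2:1]`, which bonds have to be made and broken, what sits at the reacting atoms, and how high is the barrier of the step?

The step drawn here, read from left to right, is an allylboration of an aldehyde.

C8-C5 and B4-O2 have to be made, and C1-B4 has to be broken. Three further bonds change their order in the same step: C9-C1 rises to a double bond, C8-C9 drops to a single bond, and O2-C5 drops to a single bond.

The boron compound on the left carries three groups on B4: two methoxy groups, bound through their oxygen atoms, and the methylene carbon C1. C1 is joined to C9, and C9 is doubly bonded to C8. That double bond is drawn trans, with C1 on one end and the chlorine on the other. C9 bears one hydrogen. C8 bears one hydrogen and the chlorine, and it is the alkene carbon that has no bond to C1. The partner is formaldehyde, in which C5 is doubly bonded to O2 and bears two hydrogens.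

Six atoms take part in the changes: B4, C1, C9, C8, C5 and O2. At the saddle point they form a ring of six atoms in a chair shape. Both methoxy groups stay on B4, and the chlorine stays on C8.

In the product, B4 is bound to three oxygen atoms and to no carbon, and O2 links it to C5. C8 is now a stereocentre that bears the chlorine, one hydrogen, C5 and a vinyl group, whose double bond ends in the methylene carbon C1.

Geometries from B3LYP-D3(BJ)/def2-SVP; on them electronic energies in the gas phase, barriers from the complex of the two partners. The two molecules first bind to a complex that lies 9.7 kcal/mol below them at B3LYP-D3(BJ)/def2-SVP; the saddle point lies above that complex and 2.3 kcal/mol below the separated molecules: hence the barriers here count from the complex. One caution: in a basis of this size each partner borrows the other's basis functions once the two are close, which lowers the complex and the transition state by a few kcal/mol against the separated molecules (basis-set superposition). This step's barrier reads 7.4 kcal/mol at B3LYP-D3(BJ)/def2-SVP and 10.0 kcal/mol at ωB97M-V/def2-TZVP, a move by +2.6 kcal/mol. In its class, 112 steps computed alike, the same change comes to +3.5 kcal/mol in the median and to between +2.6 kcal/mol and +4.8 kcal/mol in eight of ten: this step lies at the lower edge of that span. For a next step of this class computed alike: add the class's median to the barrier at B3LYP-D3(BJ)/def2-SVP and allow for 1.3 kcal/mol: in eight of ten or more of these steps the sum lay that near the barrier at ωB97M-V/def2-TZVP. This step's own sum, 10.9 kcal/mol, misses its barrier at ωB97M-V/def2-TZVP by 0.9 kcal/mol: within the allowance; taken as it is, the barrier at B3LYP-D3(BJ)/def2-SVP misses that at ωB97M-V/def2-TZVP by 2.6 kcal/mol; this step is itself among the 112 steps counted.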